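A furan ring that carries a methoxy group on one of its carbons meets an aldehyde whose carbonyl carbon bears a trifluoromethyl group: `CO[c:9]1[cH:4][cH:6]o[cH:2]1.FC(F)(F)[CH:1]=[O:5]>>CO[C:9]1=[CH:4][C@H:6]2O[C@@H:2]1[C@H:1](C(F)(F)F)[O:5]2`. In the product the carbonyl group bridges the two ring carbons next to the furan oxygen. Two bonds form, C2-C1 and C6-O5, and the reacting atoms make a ring of six atoms at the exo transition state.

For the furan and the aldehyde, the reactant end of the path is one complex in which the two partners lie side by side.

Reactant end of the path, transition state, product end: in that order, the labelled atoms' IAO charges, at B3LYP-D3(BJ)/def2-SVP, in e: C2 -0.06, 0.01, 0.06; C9 0.15, 0.23, 0.20; C4 -0.26, -0.26, -0.29; C6 0.05, 0.18, 0.26; C1 0.21, 0.09, 0.03; O5 -0.34, -0.52, -0.41.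

O5 is the carbonyl oxygen of the aldehyde, doubly bonded to C1 as drawn and an ether oxygen of the bicyclic product. In the calculation, at the transition state O5 is more negative than at the reactant end of the path, by 0.18 e, and than at the product end, by 0.11 e.

C6 is the furan carbon beside the ring oxygen on the side away from the methoxy group, and it is the partner of O5. Among the ring carbons, on the way to the transition state C6 has become more positive by 0.13 e: the largest such shift among the labelled atoms.

The Wiberg bond orders (IAO basis, at B3LYP-D3(BJ)/def2-SVP) of the bonds that change, again at the reactant end of the path, the transition state and the product end: C2-C1 0.05, 0.63, 0.93; C6-O5 0.02, 0.29, 0.89; C9-C4 1.24, 1.47, 1.74; C2-C9 1.49, 1.12, 0.97; C4-C6 1.59, 1.30, 0.99; C1-O5 1.92, 1.36, 0.98.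

C2-C1 joins the furan carbon that lies between the ring oxygen and the methoxy-bearing carbon to the aldehyde carbon, and C6-O5 joins the other carbon beside the ring oxygen to the carbonyl oxygen. The computed orders show that at the transition state C2-C1, which forms, has gone through 65% of its change in bond order, the most among the bonds that form or break, and C6-O5, which forms, through 32%, the least.

Over the bonds that form or break (C2-C1 and C6-O5), and not over those that only change their order, the synchronicity at the transition state comes to 0.66; at 1 all of them would have gone through the same share of their change in bond order.

Added up over the changing bonds that end at one atom, the Wiberg orders at the reactant end of the path, at the transition state and at the product end come to: O5 (C6-O5 and C1-O5): 1.94, 1.65, 1.87, lowest at the transition state; C6 (C6-O5 and C4-C6): 1.61, 1.59, 1.88, at the transition state neither lowest nor highest by as much as 0.10.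

Of every 100 labelled atoms, in the steps computed for this set as this one was, that have two or more changing bonds and are more negative at the transition state than at either end of the path, the sum of these bonds' orders is lowest at the transition state, by 0.10 or more against both ends, in 95, neither lowest nor highest by that much in 5, and highest in 0; O5 is one of the 95 with the lowest sum at the transition state.

For the furan and the trifluoromethyl aldehyde the calculation gives a barrier in electronic energy above the separated molecules at ωB97M-V/def2-TZVP//B3LYP-D3(BJ)/def2-SVP in the gas phase that comes to 9.7 kcal/mol.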